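`[H]/[N:2]=[CH:9]\C.[H]/[N:6]=[CH:8]/[CH:4]=[N:3]/C`

Notes to self on this ring closure, starting with the ring itself. The reacting atoms form a ring of six: N3, C4, C8, N6, N2, C9, and back to N3. Four of them come from `[H]/[N:6]=[CH:8]/[CH:4]=[N:3]/C`, where N3 carries a methyl group, N6 carries a hydrogen, and C4 and C8 are joined by the single bond between the two imine units. The other two come from `[H]/[N:2]=[CH:9]\C`, an imine with a hydrogen on N2 and a methyl group on C9. The product is `C[N:3]1[CH:9](C)[NH:2][NH:6][CH:8]=[CH:4]1`, a six-membered ring.

Reading the drawings against each other. C9-N3 forms and N2-N6 forms; these are the two new bonds, one between carbon and nitrogen, one between two nitrogens. C9-N2 drops to a single bond. N6-C8 drops to a single bond, and so does N3-C4. C4-C8 rises to a double bond. That makes six bonds around the ring that change, and each ring atom takes part in two of them.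

Questions I want answered by walking along the path. Where in the stretch of bond changes does the transition state lie? How long are the two new bonds there, and what are their bond orders? How high is the barrier? What do the two new bonds look like near the product end?

Conventions come next, said once. For the energies, barriers are counted from the complex of the two partners; unless something else is named they are given in electronic energy, in the gas phase, at B3LYP-D3(BJ)/def2-SVP. For the bonding numbers, the bond orders are of Wiberg's kind, in the IAO basis.

On the overall shape, the path has a single stage. That leaves one saddle point to locate and no intermediate to describe.

Now the top of the path. The things to look at there are the two contacts that close the ring, from C9 to N3 and from N2 to N6. The calculation finds that at 54% of the stretch of the path in which the bonds change the electronic energy at B3LYP-D3(BJ)/def2-SVP in the gas phase is 32.1 kcal/mol above the complex of the two partners, with C9-N3 at 2.07 Å (bond order 0.39), N2-N6 at 1.83 Å (0.55). As for the character of this saddle point, judged by how far the bond changes have come, the transition state is central.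

The barrier of the path itself is a barrier in electronic energy above the complex of the two partners at B3LYP-D3(BJ)/def2-SVP in the gas phase that comes to 32.1 kcal/mol. Single points on the same geometries give a barrier in electronic energy above the complex of the two partners at ωB97M-V/def2-TZVP//B3LYP-D3(BJ)/def2-SVP in the gas phase that comes to 39.5 kcal/mol.

For each new bond there is also a midpoint of its own change. In the computed bond orders, C9-N3 is half changed at 60% of the stretch of the path in which the bonds change. For the other one, N2-N6 is half changed at 52% of that stretch.

Next, the product end. What to check there is whether the two new bonds have reached lengths and bond orders of ordinary single bonds, and where the energy stands relative to the starting complex. Close to the end of the stretch, at 98% of the stretch of the path in which the bonds change the electronic energy at B3LYP-D3(BJ)/def2-SVP in the gas phase is 4.4 kcal/mol above the complex of the two partners, with C9-N3 at 1.56 Å (bond order 0.91), N2-N6 at 1.47 Å (0.97).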